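Both reactants are four-membered rings of three carbons and one oxygen: `CN(C)C(=O)[C@H:2]1[CH2:7][C:1](=O)[O:3]1` for the dimethylcarbamoyl member and `O=[C:1]1[CH2:7][C@H:2](c2ccc(Br)cc2)[O:3]1` for the 4-bromophenyl member. In each ring, C1 is the carbonyl carbon, O3 is the ring oxygen, C7 is the methylene carbon, and C2 is the carbon that carries the varied group. The one change between the two is that group: a dimethylcarbamoyl group in one member, a 4-bromophenyl group in the other. It stands directly on a reacting atom.

Which bonds change? C7-C1 and C2-O3 break, C7-C2 rises to a double bond, and O3-C1 rises to a double bond. The products are carbon dioxide, `O=C=O`, and an alkene, `C=CC(=O)N(C)C` or `C=Cc1ccc(Br)cc1`.

What should the group on C2 do to the barrier? The forecaster reasoned that C2-O3 would stretch ahead of C7-C1 and leave positive charge building on C2. It argued that the group would decide the barrier by how well it would tolerate that charge. The forecaster expected the 4-bromophenyl ring to donate strongly into such a centre despite the pull of its bromine. The forecaster expected the carbonyl of the dimethylcarbamoyl group to penalise a centre losing electron density, and it reasoned that the nitrogen lone pair would leave that penalty in place. It concluded that the 4-bromophenyl member would have the lower barrier, and it committed to a figure for the gap.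

Barriers are counted from the reactant at its lowest located minimum; unless something else is named they are given in electronic energy, in the gas phase, at ωB97M-V/def2-TZVP//B3LYP-D3(BJ)/def2-SVP. Concerning the order of the two members, the blind forecast that the 4-bromophenyl member would have the lower barrier holds: the barrier in electronic energy above the reactant at its lowest located minimum at ωB97M-V/def2-TZVP//B3LYP-D3(BJ)/def2-SVP in the gas phase for the dimethylcarbamoyl member, 44.5 kcal/mol, is higher than that for the 4-bromophenyl member, 39.2 kcal/mol. The blind forecast of 6.0 kcal/mol for the gap by which the 4-bromophenyl member would lie below the other, both barriers taken in electronic energy above the reactant at its lowest located minimum at ωB97M-V/def2-TZVP//B3LYP-D3(BJ)/def2-SVP in the gas phase, came out 0.7 kcal/mol too large, which counts as a hit. Going from one member to the other, the barrier in electronic energy above the reactant at its lowest located minimum at ωB97M-V/def2-TZVP//B3LYP-D3(BJ)/def2-SVP in the gas phase of the dimethylcarbamoyl member lies 5.3 kcal/mol above that of the 4-bromophenyl member.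

What do the two transition states look like? The bond orders are of Wiberg's kind, in the IAO basis, at B3LYP-D3(BJ)/def2-SVP. The group stands on C2. The bond to ask about next is C2-O3. The two members are about the same in the mean share of their change in bond order that the two breaking bonds have made and the share of its change in bond order that C2-O3 has made, all at the transition state. Within each member, the two breaking bonds can be set against each other: C2-O3 is further along than C7-C1 at the transition state of the dimethylcarbamoyl member, and C2-O3 is further along than C7-C1 at the transition state of the 4-bromophenyl member.

The other breaking bond is C7-C1, one atom away from the group's carbon across the ring. For this bond, the share of its change in bond order that C7-C1 has made at the transition state of the dimethylcarbamoyl member, 42%, is larger than that at the transition state of the 4-bromophenyl member, 33%.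

How evenly do the two bonds change? The synchronicity at the transition state of the dimethylcarbamoyl member, 0.71, is larger than that at the transition state of the 4-bromophenyl member, 0.57.

Where along the path does each saddle point stand? The transition state is central in both members.

Where does each step end? The reaction energy in electronic energy between the separate, relaxed molecules of the two sides at ωB97M-V/def2-TZVP//B3LYP-D3(BJ)/def2-SVP in the gas phase for the 4-bromophenyl member, -10.0 kcal/mol, is lower than that for the dimethylcarbamoyl member, -8.8 kcal/mol.

What of the two barriers on the geometry's own footing? The barrier in electronic energy above the reactant at its lowest located minimum at B3LYP-D3(BJ)/def2-SVP in the gas phase for the 4-bromophenyl member, 32.0 kcal/mol, is lower than that for the dimethylcarbamoyl member, 38.4 kcal/mol.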